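Two bonds have to be made in `CCOC(=O)[c:4]1[n:7][n:10][cH:6][n:11][n:8]1.[CH:5]#[CH:1]>>CCOC(=O)[C@@:4]12[N:7]=[N:10][C@@H:6]([N:11]=[N:8]1)[CH:1]=[CH:5]2`, C4-C5 and C6-C1. The step drawn here, read from left to right, is a Diels-Alder reaction of an azine with an alkyne. The azine is `CCOC(=O)[c:4]1[n:7][n:10][cH:6][n:11][n:8]1`, a six-membered ring of four nitrogens and two carbons, running C4, N7, N10, C6, N11, N8. C4 carries an ethyl ester group and C6 carries a hydrogen, and these two carbons stand opposite each other across the ring. The alkyne is `[CH:5]#[CH:1]`, with one hydrogen on each of C1 and C5. In the old ring, C4-N7, C4-N8, N10-C6 and N11-C6 each drop to a single bond, while N7-N10 and N8-N11 each rise to a double bond. C5-C1 goes from a triple bond to a double bond. What is new in `CCOC(=O)[C@:4]12[CH:5]=[CH:1][C@H:6]([N:11]=[N:8]1)[N:10]=[N:7]2` is the cage: C4 and C6 are bridgeheads linked by three two-atom bridges, N7-N10, N8-N11 and C5-C1. C4 now bears the ester group, N7, N8 and C5, and C6 bears its hydrogen, N10, N11 and C1. Geometries from B3LYP-D3(BJ)/def2-SVP; on them electronic energies in the gas phase, barriers from the separated molecules. This step's barrier reads 10.4 kcal/mol at B3LYP-D3(BJ)/def2-SVP and 12.9 kcal/mol at B3LYP-D3(BJ)/def2-TZVP, a move by +2.5 kcal/mol. Among the 182 steps of its class computed alike the median move is +3.0 kcal/mol; between +2.5 kcal/mol and +4.0 kcal/mol lie eight of ten: this step lies at the lower edge of that span. The barrier at B3LYP-D3(BJ)/def2-TZVP of a next step computed alike is estimated by its barrier at B3LYP-D3(BJ)/def2-SVP with the class's median added, give or take 1.0 kcal/mol: the sum lay that near in eight of ten or more of the steps counted. The bare distance between this step's two barriers is 2.5 kcal/mol; the sum comes to 13.4 kcal/mol with the median, 0.5 kcal/mol away: within the allowance. The 182 steps counted include this step.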